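Which groups sit at the atoms that react in `C/[N:6]=[CH:9]/[CH:2]=[C:3](/c1ccccc1Cl)[CH3:4]>>C[NH:6]/[CH:9]=[CH:2]\[C:3](c1ccccc1Cl)=[CH2:4]`? N6 carries a methyl group and is doubly bonded to C9, which bears one hydrogen. C9 is joined by a single bond to C2, which also bears one hydrogen, and C2 is doubly bonded to C3. C3 carries the methyl carbon C4, one of whose hydrogens is H4, and a phenyl ring with chlorine on the ring carbon next to the point of attachment.

As drawn, from left to right, this step is a [1,5] sigmatropic shift of hydrogen from a methyl group, cis to the imine carbon and facing the lone pair of nitrogen, to the nitrogen of a 1-azadiene, giving a dienamine.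

Which bonds change? H4-C4 breaks and H4-N6 forms. C4-C3 rises to a double bond, C3-C2 drops to a single bond, C2-C9 rises to a double bond, and C9-N6 drops to a single bond.

What is new in the product? In `[CH2:4]=[C:3](/[CH:2]=[CH:9]\[NH:6]C)c1ccccc1Cl`, N6 bears the former H4, C9 and its methyl group on three single bonds, and C4 is a methylene end with two hydrogens. The C2-C9 double bond is drawn with N6 and C3 cis to each other.

Geometries from B3LYP-D3(BJ)/def2-SVP; on them electronic energies in the gas phase, barriers from the reactant at its lowest located minimum.

This step's barrier is 27.5 kcal/mol at B3LYP/def2-SVP and 26.3 kcal/mol at B3LYP-D3(BJ)/def2-SVP: it moves by -1.2 kcal/mol.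

In its class, 193 steps computed alike, the same change comes to -0.7 kcal/mol in the median and to between -1.4 kcal/mol and -0.4 kcal/mol in eight of ten: this step lies inside that span.

Take the barrier at B3LYP/def2-SVP of a next step computed alike and add the median of its class; the barrier at B3LYP-D3(BJ)/def2-SVP should lie within 0.7 kcal/mol of that: it held in eight of ten or more of these steps.

Left as it stands, this step's 27.5 kcal/mol at B3LYP/def2-SVP lies 1.2 kcal/mol from its barrier at B3LYP-D3(BJ)/def2-SVP; the median puts the sum at 26.8 kcal/mol, a distance of 0.5 kcal/mol: within the allowance.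

This step is itself among the 193 steps counted.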